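Same two molecules, two ways to join them. I start from `Br[C:1]#[N+:5][O-:2]` and `C=CC(=O)[CH:6]=[CH2:3]`. In the bromine-bearing molecule, C1 holds the bromine, N5 stands between C1 and O2, and N5 and O2 carry the formal charges. The ketone has a vinyl group on each side of its carbonyl. I pick one vinyl group and read its two carbons. C6 is bonded to the carbonyl carbon, and that makes it the substituted carbon. C3 is the terminal methylene. The two ends of the three-atom unit are C1 and O2. Each needs a partner, and the partners on offer are C3 and C6. There are two ways to pair them, and that is the whole fork.

Pairing one: C1-C3 forms and O2-C6 forms. This is the substituted carbon at oxygen path, `Br[C:1]#[N+:5][O-:2].C=CC(=O)[CH:6]=[CH2:3]>>C=CC(=O)[C@@H:6]1[O:2][N:5]=[C:1](Br)[CH2:3]1`. It ends in `C=CC(=O)[C@H:6]1[CH2:3][C:1](Br)=[N:5][O:2]1`, where the ring runs C6, O2, N5, C1, C3. Pairing two: C1-C6 forms and O2-C3 forms. This is the substituted carbon at carbon path, `Br[C:1]#[N+:5][O-:2].C=CC(=O)[CH:6]=[CH2:3]>>C=CC(=O)[C@@H:6]1[C:1](Br)=[N:5][O:2][CH2:3]1`. It ends in `C=CC(=O)[C@H:6]1[CH2:3][O:2][N:5]=[C:1]1Br`, where the ring runs C6, C1, N5, O2, C3. Each product has a ring of five atoms. On both paths C3-C6 drops to a single bond and C1-N5 drops from a triple to a double bond. The vinyl group on the other side of the carbonyl stays as drawn.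

Two questions are open. Which path has the lower barrier, and by how much? And what sets the two transition states apart?

I follow the substituted carbon at oxygen path to its saddle point. The reacting atoms form a ring of five atoms there, and the ketone's carbonyl group is s-cis to the reacting C3-C6 double bond. The optimised structure has C1-C3 at 2.23 Å and O2-C6 at 2.49 Å at the transition state of the substituted carbon at oxygen path. Distances alone are one measure, and I want bond orders beside them. Bond orders are Wiberg bond orders in the IAO basis, at B3LYP-D3(BJ)/def2-SVP. On average the two forming bonds stand at 21% of their change in bond order at the transition state of the substituted carbon at oxygen path.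

Now I do the same for the substituted carbon at carbon path. Again a ring of five atoms, again the carbonyl group s-cis to C3-C6, with the partners swapped. Its saddle point has C1-C6 at 2.32 Å and O2-C3 at 2.24 Å at the transition state of the substituted carbon at carbon path. On average the two forming bonds stand at 25% of their change in bond order.

Now the heights. Barriers are counted from the separated molecules; unless something else is named they are given in electronic energy, in the gas phase, at ωB97M-V/def2-TZVP//B3LYP-D3(BJ)/def2-SVP. I set the two paths side by side. From the substituted carbon at oxygen path to the substituted carbon at carbon path the barrier in electronic energy above the separated molecules at ωB97M-V/def2-TZVP//B3LYP-D3(BJ)/def2-SVP in the gas phase goes up by 1.9 kcal/mol, from 6.5 kcal/mol to 8.4 kcal/mol. For the verdict, the substituted carbon at oxygen path is favoured over the substituted carbon at carbon path, of the paths computed.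

Now the second question, one part at a time. Where do the saddle points stand on the way from molecules to ring? The transition state is early in both paths. How far have the new bonds come on each path? The mean share of their change in bond order that the two forming bonds have made at the transition state of the substituted carbon at oxygen path, 21%, and that at the transition state of the substituted carbon at carbon path, 25%, are about the same. How evenly do they share that change? The synchronicity at the transition state of the substituted carbon at carbon path, 0.95, is larger than that at the transition state of the substituted carbon at oxygen path, 0.75. I look at the two bonds of that path one by one: O2-C3 and C1-C6 are about equally far along at the transition state of the substituted carbon at carbon path.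

Then the two products, which hold the same atoms in a different ring order. The reaction energy in electronic energy between the separate, relaxed molecules of the two sides at ωB97M-V/def2-TZVP//B3LYP-D3(BJ)/def2-SVP in the gas phase on the substituted carbon at oxygen path, -57.5 kcal/mol, is lower than that on the substituted carbon at carbon path, -54.5 kcal/mol. One last comparison of barriers remains. The barrier in electronic energy above the separated molecules at B3LYP-D3(BJ)/def2-SVP in the gas phase on the substituted carbon at oxygen path, 1.7 kcal/mol, is lower than that on the substituted carbon at carbon path, 3.8 kcal/mol.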